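`C[C:3](=[CH2:4])/[CH:11]=[CH:8]\[CH:6]=[CH:2]/[C:5](c1ccccn1)=[CH2:9]`

A: One bond has to be made, C4-C9, and none has to be broken outright, in this step: `C[C:3](=[CH2:4])/[CH:11]=[CH:8]\[CH:6]=[CH:2]/[C:5](c1ccccn1)=[CH2:9]>>C/[C:3]1=[CH:11]/[CH:8]=[CH:6]\[CH:2]=[C:5](\c2ccccn2)[CH2:9][CH2:4]1`.

B: C4 and C9 are the two methylene ends of the chain. What happens to the bonds between them?

A: C4-C3 and C5-C9 drop to single bonds, and C11-C8 and C6-C2 drop to single bonds as well. C3-C11, C8-C6 and C2-C5 each rise to a double bond. C3 keeps its methyl group and C5 its pyridyl ring, and the product holds an eight-membered ring of carbon atoms.

B: What class of step does the drawing make it?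

A: The step drawn here, read from left to right, is an 8 pi electrocyclic ring closure of an octatetraene. The barrier is counted from the lowest conformer of the tetraene; the reactant end of the computed path is a coiled form of the chain that lies above that conformer, so a height counted from that end is smaller and is not the barrier of the reaction.

B: Then the open questions are plain. How high is the barrier, what is the reaction energy, and how far do those numbers differ from level to level?

A: The saddle point and the minima on both sides were optimised at B3LYP-D3(BJ)/def2-SVP. The setting, unless another is named: electronic energy, B3LYP-D3(BJ)/def2-SVP, the gas phase, with a barrier measured from the reactant at its lowest located minimum. On those structures the calculation finds a 6.1 kcal/mol barrier in electronic energy above the reactant at its lowest located minimum at B3LYP-D3(BJ)/def2-SVP in the gas phase. For the whole step it gives a -20.1 kcal/mol reaction energy in electronic energy between the reactant and the product, each at its lowest located minimum at B3LYP-D3(BJ)/def2-SVP in the gas phase.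

B: And every other level is a single point on those structures?

A: Yes. Let us change the basis set and keep the functional. The computed climb there is a 7.6 kcal/mol barrier in electronic energy above the reactant at its lowest located minimum at B3LYP-D3(BJ)/def2-TZVP//B3LYP-D3(BJ)/def2-SVP in the gas phase. Beside it stands a -16.2 kcal/mol reaction energy in electronic energy between the reactant and the product, each at its lowest located minimum at B3LYP-D3(BJ)/def2-TZVP//B3LYP-D3(BJ)/def2-SVP in the gas phase.

B: What is the shift against the level of the geometry?

A: With B3LYP-D3(BJ)/def2-SVP as the reference, B3LYP-D3(BJ)/def2-TZVP//B3LYP-D3(BJ)/def2-SVP gives a barrier, counted from the reactant at its lowest located minimum, that is 1.5 kcal/mol higher, in electronic energy in the gas phase.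

B: Now the other way round: the original basis set with another functional?

A: The single points with that other functional give a 5.4 kcal/mol barrier in electronic energy above the reactant at its lowest located minimum at PBE0-D3(BJ)/def2-SVP//B3LYP-D3(BJ)/def2-SVP in the gas phase. For the product side they give a -25.7 kcal/mol reaction energy in electronic energy between the reactant and the product, each at its lowest located minimum at PBE0-D3(BJ)/def2-SVP//B3LYP-D3(BJ)/def2-SVP in the gas phase.

B: And the shift for that one?

A: With B3LYP-D3(BJ)/def2-SVP as the reference, PBE0-D3(BJ)/def2-SVP//B3LYP-D3(BJ)/def2-SVP moves the barrier, counted from the reactant at its lowest located minimum, by no more than 0.7 kcal/mol, in electronic energy in the gas phase: the two values count as about the same.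

B: One level remains, and it differs from the geometry's own in both functional and basis set. What does it give?

A: On the same structures the calculation has a 9.8 kcal/mol barrier in electronic energy above the reactant at its lowest located minimum at ωB97X-D/6-311+G(d,p)//B3LYP-D3(BJ)/def2-SVP in the gas phase. Next to that comes a -21.3 kcal/mol reaction energy in electronic energy between the reactant and the product, each at its lowest located minimum at ωB97X-D/6-311+G(d,p)//B3LYP-D3(BJ)/def2-SVP in the gas phase.

B: How large is its shift?

A: With B3LYP-D3(BJ)/def2-SVP as the reference, ωB97X-D/6-311+G(d,p)//B3LYP-D3(BJ)/def2-SVP gives a barrier, counted from the reactant at its lowest located minimum, that is 3.7 kcal/mol higher, in electronic energy in the gas phase.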